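Notes for later. The forecaster could see the structures, the bonds that change, the level, the medium and what was asked, and it could see no number of the calculation.

The step as drawn: `CN(C)C(=O)[CH:6]=[N+:4]=[N-:7].c1coc([C:3]#[CH:1])c1>>CN(C)C(=O)[C@H:6]1[N:4]=[N:7][C:3](c2ccco2)=[CH:1]1`

As drawn, from left to right, this step is a 1,3-dipolar cycloaddition of a diazo compound to an alkyne.

Partner A is `CN(C)C(=O)[CH:6]=[N+:4]=[N-:7]`, which bears N4, C6 and N7, and partner B is `[CH:1]#[C:3]c1ccco1`, which bears C1 and C3.

Reading the drawing: in partner A, C6 carries one hydrogen and the dimethylamide group, and the chain runs C6, N4, N7, with a formal plus on N4 and a formal minus on N7. In partner B, C1 is the terminal alkyne carbon and C3 carries the furan ring. Two bonds form, C6-C1 and N7-C3, so a five-membered ring closes through C6, N4, N7, C3 and C1. C6-N4 drops to a single bond. The drawn product keeps a double bond between C1 and C3 and another between N4 and N7, and C6 becomes a stereocentre.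

The forecaster reasoned that C6 would act as the nucleophilic end of the dipole and N7 as the electrophilic end. It reasoned that the amide group would stabilise the dipole and dampen the nucleophilicity of C6 somewhat. It thought that C1 would carry the larger frontier coefficient of the alkyne. The forecaster expected C6-C1 to be the more advanced bond at the transition state, and it expected N7-C3 to trail. It argued that the furan ring would hold C3 in conjugation, so that the pi density there would resist the approaching N7. The forecaster judged that ring closure would be under way with both bonds still far from their final lengths, and it concluded that the transition state would sit in the central region of the path. The forecaster guessed a single value for the barrier from these same considerations.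

Now the calculation. The path has a single stage. At the saddle point the reacting atoms form a ring of five atoms, and the geometry is s-trans: the oxygen of the non-reacting carbonyl group on C6 lies on the side of its bond to C6 away from the double bond C6-N4.

How long are the new contacts? The saddle point has a C6-C1 distance of 2.16 Å at the transition state, and the path ends at a C6-C1 distance of 1.49 Å at the product end of the path. The blind forecast of 2.25 Å for C6-C1 at the transition state was 0.09 Å too long, which counts as a hit. The nitrogen-carbon contact comes out with an N7-C3 distance of 2.42 Å, and the path ends at an N7-C3 distance of 1.44 Å at the product end of the path. The blind forecast of 2.50 Å for N7-C3 at the transition state was 0.08 Å too long, which counts as a hit.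

Next, how far have the bonds come? Bond orders are Wiberg bond orders in the IAO basis, at B3LYP-D3(BJ)/def2-SVP. The two new contacts stand at a bond order of 0.34 for C6-C1 at the transition state and a bond order of 0.23 for N7-C3. Among the ring atoms the saddle point also has a bond order of 1.27 for C6-N4, a bond order of 2.44 for C1-C3 and a bond order of 2.32 for N4-N7. C6-C1 has covered 33% of the way to its product bond order, and N7-C3 has covered 21% of the way to its product bond order. The two forming bonds have made 27% of their change in bond order on average. The blind forecast that the transition state would be central does not hold: the transition state is early.

Then the energies. Unless something else is named, an energy here is an electronic energy with zero-point energy at ωB97M-V/def2-TZVP on geometries from B3LYP-D3(BJ)/def2-SVP in the gas phase and a barrier is counted from the separated molecules. Orbitals come ahead of the cost: partner A has the HOMO of partner A at -6.5 eV at B3LYP-D3(BJ)/def2-SVP and the LUMO of partner A at -1.9 eV at B3LYP-D3(BJ)/def2-SVP. Partner B has the HOMO of partner B at -6.2 eV at B3LYP-D3(BJ)/def2-SVP and the LUMO of partner B at -0.9 eV at B3LYP-D3(BJ)/def2-SVP. The gap from the HOMO of partner A to the LUMO of partner B at B3LYP-D3(BJ)/def2-SVP, 5.6 eV, is larger than the gap from the HOMO of partner B to the LUMO of partner A at B3LYP-D3(BJ)/def2-SVP, 4.3 eV.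

What does it cost to reach the saddle point? Bending the partners into shape takes 19.4 kcal/mol of electronic energy to distort partner A into its transition-state shape at B3LYP-D3(BJ)/def2-SVP in the gas phase. For the alkyne partner the bill is 10.0 kcal/mol of electronic energy to distort partner B into its transition-state shape at B3LYP-D3(BJ)/def2-SVP in the gas phase. Against these stands an electronic interaction energy of -15.0 kcal/mol between the two distorted partners at the transition state at B3LYP-D3(BJ)/def2-SVP in the gas phase. The 19.4 kcal/mol of electronic energy to distort partner A, the 10.0 kcal/mol of electronic energy to distort partner B and the electronic interaction energy of -15.0 kcal/mol between them add up to the barrier of 14.4 kcal/mol in electronic energy above the separated molecules at B3LYP-D3(BJ)/def2-SVP in the gas phase.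

Two more checks. The barrier, counted from the separated molecules, rises by 1.5 kcal/mol on the way from the gas phase into the SMD (solvation model based on density) continuum model of acetonitrile, at B3LYP-D3(BJ)/def2-SVP, in electronic energy. The barrier, counted from the separated molecules, moves by 0.6 kcal/mol on the way from the gas phase into the SMD (solvation model based on density) continuum model of toluene, at B3LYP-D3(BJ)/def2-SVP, in electronic energy: the two values count as about the same.

Over the whole step the calculation has a reaction energy of -48.2 kcal/mol between the separate, relaxed molecules of the two sides, in electronic energy with zero-point energy at ωB97M-V/def2-TZVP//B3LYP-D3(BJ)/def2-SVP in the gas phase.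

Last, the height of the saddle point across functionals: with the saddle point and the minima on both sides kept as optimised at B3LYP-D3(BJ)/def2-SVP, the barrier in electronic energy with zero-point energy above the separated molecules in the gas phase comes to 15.5 kcal/mol at B3LYP-D3(BJ)/def2-SVP, 18.6 kcal/mol at B3LYP-D3(BJ)/def2-TZVP, 17.3 kcal/mol at PBE0-D3(BJ)/def2-TZVP, 22.3 kcal/mol at ωB97X-D/def2-TZVP and 20.3 kcal/mol at ωB97M-V/def2-TZVP. The blind forecast of 17.5 kcal/mol for the barrier in electronic energy with zero-point energy above the separated molecules at ωB97M-V/def2-TZVP//B3LYP-D3(BJ)/def2-SVP in the gas phase was 2.8 kcal/mol too low.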